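Question: for the step `[H]/N=C/[C:2](=C)[N+:3]#[C-:4]>>[H]/N=C/[C:2](=C)[C:4]#[N:3]`, how high is the barrier at each of the levels applied to one set of optimised structures, and by how much does each differ from the value at the level of the geometry?

Two bonds change. C2-N3 breaks and C2-C4 forms. In the reactant `[H]/N=C/[C:2](=C)[N+:3]#[C-:4]` the carbon C2, which also carries a terminal methylene group and the imine carbon, is bonded to N3 of the isocyano group; N3 has a formal positive charge and the terminal C4 a formal negative one. In the product `[H]/N=C/[C:2](=C)[C:4]#[N:3]` the same two-atom unit is attached to C2 through C4, it is drawn as a cyano group, and the formal charges are gone. The triple bond between N3 and C4 is drawn in both structures, and the rest of the skeleton is left as it was. The two-atom unit therefore has to turn about at C2.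

The saddle point and the two minima beside it were optimised at B3LYP-D3(BJ)/def2-SVP in the gas phase; the remaining levels are single points on those structures. What does each of them make of the barrier? What does each make of the reaction energy? What is the share of the dispersion term?

A word on convention comes before the energies: what follows is electronic energy at B3LYP-D3(BJ)/def2-SVP in the gas phase wherever nothing else is named, with each barrier counted from the minimum at the reactant end of the path.

For the barrier, keeping the structures of the saddle point and of the minima on both sides as B3LYP-D3(BJ)/def2-SVP gave them, the barrier in electronic energy above the minimum at the reactant end of the path in the gas phase is 41.8 kcal/mol at B3LYP-D3(BJ)/def2-SVP, 41.6 kcal/mol at B3LYP/def2-SVP, 37.4 kcal/mol at M06-2X/def2-TZVP and 36.5 kcal/mol at ωB97M-V/def2-TZVP.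

The reaction energies come next. The level of the geometry yields a -18.5 kcal/mol reaction energy in electronic energy between the minima at the two ends of the path at B3LYP-D3(BJ)/def2-SVP in the gas phase. Leaving out the dispersion term gives a -18.8 kcal/mol reaction energy in electronic energy between the minima at the two ends of the path at B3LYP/def2-SVP//B3LYP-D3(BJ)/def2-SVP in the gas phase. The third level returns a -18.6 kcal/mol reaction energy in electronic energy between the minima at the two ends of the path at M06-2X/def2-TZVP//B3LYP-D3(BJ)/def2-SVP in the gas phase. From the fourth comes a -19.1 kcal/mol reaction energy in electronic energy between the minima at the two ends of the path at ωB97M-V/def2-TZVP//B3LYP-D3(BJ)/def2-SVP in the gas phase.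

Now the shifts of the barrier against the geometry's own level, in the same order. As for dispersion, at B3LYP-D3(BJ)/def2-SVP, in electronic energy, the D3(BJ) dispersion term moves the barrier, counted from the minimum at the reactant end of the path, by 0.2 kcal/mol, which counts as about the same. For the third level, in electronic energy in the gas phase, the change from B3LYP-D3(BJ)/def2-SVP to M06-2X/def2-TZVP//B3LYP-D3(BJ)/def2-SVP lowers the barrier, counted from the minimum at the reactant end of the path, by 4.5 kcal/mol. For the fourth, in electronic energy in the gas phase, the change from B3LYP-D3(BJ)/def2-SVP to ωB97M-V/def2-TZVP//B3LYP-D3(BJ)/def2-SVP lowers the barrier, counted from the minimum at the reactant end of the path, by 5.3 kcal/mol.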